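Student: How high is the barrier for this rearrangement through the boat, and how far would a guess made from the drawn structures alone land from the calculation?

The forecaster could see the two structures, the list of bonds that change, and the fact that the reacting atoms close a ring of six atoms in a boat shape. It could see nothing that a calculation delivers: neither an energy, nor a distance, nor a bond order. So let us begin where it began, with `C1CC1/[CH:2]=[CH:7]\[CH2:6][O:5][CH:1]=[CH2:9]>>C1CC1[C@@H:2]([CH2:9][CH:1]=[O:5])[CH:7]=[CH2:6]`.

The reactant `[CH2:9]=[CH:1][O:5][CH2:6]/[CH:7]=[CH:2]\C1CC1` has an oxygen atom, O5, between a vinyl group and an allyl chain. C9 is the outer carbon of the vinyl group. C2 is the alkene carbon that carries the cyclopropyl ring, a ring of three carbons that stays untouched. In the product `[CH2:6]=[CH:7][C@H:2]([CH2:9][CH:1]=[O:5])C1CC1` C9-C2 is a new bond, and O5-C6 is lost. Around the ring the other four bonds shift accordingly. C1-O5 rises to a double bond and gives the aldehyde, while C9-C1 drops to a single bond. C6-C7 rises to a double bond, and C7-C2 drops to a single bond.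

Now the reasoning from the structures. The forecaster reasoned that the cyclopropyl group on C2 could support partial positive or radical character growing on that carbon. It thought that this would favour a carbon-oxygen bond already partly broken and a carbon-carbon bond still long. The forecaster expected the forming distance to be the longer of the two, since it thought that breaking would run ahead of making. On balance it expected the bond orders to be roughly midway in their transfer, so it guessed a central transition state. For the barrier, the forecaster argued that the gas phase would offer nothing to stabilise charge separation. It also expected the boat to cost something on top of what a chair would need.

Let us turn to the optimised saddle point and take the geometry first. It has a single imaginary frequency of 382i cm-1, and both changing bonds move in that mode: O5-C6 makes up 55% of the stretching of the two forming and breaking bonds in the imaginary mode. The breaking bond starts with O5-C6 measuring 1.43 Å at the reactant end of the path. The saddle point shows O5-C6 measuring 2.05 Å at the transition state. On that distance, the forecast of 1.95 Å for O5-C6 is 0.10 Å shorter than the calculated value and counts as a hit. The other bond to ask about is the one that closes the ring. Here the structure has C9-C2 measuring 2.49 Å, against C9-C2 measuring 1.53 Å at the product end of the path. The blind forecast of 2.25 Å for C9-C2 at the transition state is 0.24 Å shorter than the calculated value.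

How far has each bond come in terms of bonding? A word on definitions is needed here: the charges are IAO charges and the bond orders are of Wiberg's kind, in the IAO basis, at B3LYP-D3(BJ)/def2-SVP. Counted that way, O5-C6 has covered 64% of the way to its product bond order at the transition state, and C9-C2 has covered 27% of the way to its product bond order. The average is the next thing to look at: the two forming and breaking bonds have made 46% of their change in bond order on average. As to where the saddle point lies between the two ends, the blind forecast that the transition state would be central holds: the transition state is central.

The four bonds that only change their order can be read in the same way. Going round the ring, one finds a C1-O5 bond order of 1.44 at the transition state, a C6-C7 bond order of 1.46 and a C9-C1 bond order of 1.51. The remaining one shows a C7-C2 bond order of 1.47.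

That leaves the energies, which is what you asked about. The convention comes first: energies are given in free energy (low modes after Grimme, 1 M) at ωB97M-V/def2-TZVP//B3LYP-D3(BJ)/def2-SVP in the gas phase, unless something else is named, and a barrier is counted from the minimum at the reactant end of the path. The path computed for this step runs through the boat saddle point. From one end of the path to the other, the rearrangement comes with a -16.9 kcal/mol reaction energy in free energy (low modes after Grimme, 1 M) between the minima at the two ends of the path at ωB97M-V/def2-TZVP//B3LYP-D3(BJ)/def2-SVP in the gas phase. For the height of the climb, the geometry level itself yields a barrier of 30.9 kcal/mol in free energy (low modes after Grimme, 1 M) above the minimum at the reactant end of the path at B3LYP-D3(BJ)/def2-SVP in the gas phase. A second functional on the same geometries gives a barrier of 38.8 kcal/mol in free energy (low modes after Grimme, 1 M) above the minimum at the reactant end of the path at M06-2X/def2-TZVP//B3LYP-D3(BJ)/def2-SVP in the gas phase. The reference value of this answer is a barrier of 37.1 kcal/mol in free energy (low modes after Grimme, 1 M) above the minimum at the reactant end of the path at ωB97M-V/def2-TZVP//B3LYP-D3(BJ)/def2-SVP in the gas phase. Set beside it, the blind forecast of 33.0 kcal/mol for the barrier in free energy (low modes after Grimme, 1 M) above the minimum at the reactant end of the path at ωB97M-V/def2-TZVP//B3LYP-D3(BJ)/def2-SVP in the gas phase lies 4.1 kcal/mol under the calculated value.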